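Today's case has a methyl group on one reacting carbon and a difluorophenyl group right next to another. Here is the drawing: `C[C@H:2]1[CH:5]=[C:1](c2cc(F)cc(F)c2)[CH2:4][C:9]1=[O:3]>>C/[CH:2]=[CH:5]/[C:1](c1cc(F)cc(F)c1)=[CH2:4].[C-:9]#[O+:3]`.

Begin at the carbonyl carbon C9, with O3 as its oxygen. It sits in a five-membered ring, and its two neighbours in that ring are C2 and C4. C2 carries the methyl group and one hydrogen. C4 is a plain methylene, and it is bonded to C1, which carries the difluorophenyl group. C1 is joined by the ring's double bond to C5, and C5 is bonded to C2, which completes the ring.

Now compare the two sides of the arrow. Two bonds break, C2-C9 and C4-C9, and C9 leaves with O3 as carbon monoxide. C9-O3 rises to the triple bond of that small molecule. The four ring atoms left behind make up the diene: C2-C5 rises to a double bond, C1-C4 rises to a double bond, and C5-C1 drops to a single bond.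

As drawn, from left to right, this step is a cheletropic loss of carbon monoxide from a cyclic ketone to a diene.

What would you expect from these structures alone? The forecaster reasoned that a strong carbon-carbon framework would have to loosen before the conjugation of the diene paid anything back. It thought that the small departing fragment would do poorly at stabilising the partly broken bonds. The forecaster guessed a number for the barrier from those two thoughts. The forecaster judged that a conjugated diene plus a free diatomic would not lie strongly downhill, and it expected a central transition state. The forecaster reasoned that C2 would have the weaker bond to C9 because it carries the methyl group, and it expected C2-C9 to change before C4-C9. The forecaster pictured the path as one stage, through a single transition state with no intermediate.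

Now walk along the path with me. You need two conventions for the walk. Unless something else is named, an energy here is an electronic energy at B3LYP-D3(BJ)/def2-SVP in the gas phase, and a barrier is counted from the minimum at the reactant end of the path. Bond orders are Wiberg bond orders in the IAO basis and charges are IAO charges.

Keep your eyes on C9 and its two ring bonds. Those are the bonds the drawing says must break. How do they stand at our first stop?

At 51% of the stretch of the path in which the bonds change the electronic energy at B3LYP-D3(BJ)/def2-SVP in the gas phase is 52.4 kcal/mol above the minimum at the reactant end of the path, with C2-C9 at 2.16 Å (bond order 0.40), C4-C9 at 2.00 Å (0.50).

Where on this stretch is the saddle point itself? The transition state comes at 54% of the stretch of the path in which the bonds change. About that position, the blind forecast that the transition state would be central holds: judged by how far the bond changes have come, the transition state is central.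

How high is the saddle point? The calculation gives a 52.7 kcal/mol barrier in electronic energy above the minimum at the reactant end of the path at B3LYP-D3(BJ)/def2-SVP in the gas phase. Beside it stands a 54.6 kcal/mol barrier in electronic energy above the minimum at the reactant end of the path at ωB97M-V/def2-TZVP//B3LYP-D3(BJ)/def2-SVP in the gas phase. The blind forecast of 50.0 kcal/mol for the barrier in electronic energy above the minimum at the reactant end of the path at B3LYP-D3(BJ)/def2-SVP in the gas phase was 2.7 kcal/mol too low.

Turn now to the timing of the two breaking bonds. Do they change together or one after the other? C2-C9 reaches half of its change at 46% of the stretch of the path in which the bonds change. C4-C9 reaches half of its change at 52% of that stretch. The sequence, then: the blind forecast that C2-C9 would change before C4-C9 along the path has the numbers leaning in its favour: they put C2-C9 ahead, though not by enough on every measure for a firm call.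

And how many stages does the path have? The forecast that the path would run in one stage holds: the path runs in one stage.

One more stop lies on the other side of the transition state. Look at C9 there, and ask what remains of its hold on C2 and C4.

At 76% of the stretch of the path in which the bonds change the electronic energy at B3LYP-D3(BJ)/def2-SVP in the gas phase is 46.1 kcal/mol above the minimum at the reactant end of the path, with C2-C9 at 2.42 Å (bond order 0.14), C4-C9 at 2.34 Å (0.17). At 76% of that stretch the path is not yet at its end: the energy there lies 17.0 kcal/mol above the minimum at the product end of the path. The step has a reaction energy in electronic energy between the minima at the two ends of the path at B3LYP-D3(BJ)/def2-SVP in the gas phase that comes to 29.1 kcal/mol. This step's reaction energy is better taken from ωB97M-V/def2-TZVP, which on the same geometries gives +24.1 kcal/mol.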